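I start with the drawing: `CC[B:6](CC)[C@@H:1]1[CH:8]=[CH:9][C:3](C)=[CH:7]1>>CC[B:6](CC)[C@H:8]1[CH:1]=[CH:7][C:3](C)=[CH:9]1`. Boron carries two ethyl groups and sits on C1. C1 also carries a hydrogen and is the one saturated ring carbon. Its ring neighbours are C8 and C7. C8 bears a hydrogen and is double-bonded to C9. C3 carries the methyl group and is double-bonded to C7. The ring has five carbons. On the right of the arrow, boron sits on C8. So B6-C8 forms and B6-C1 breaks. Then I read the ring. C1-C7 rises to a double bond, and so does C9-C3. C8-C9 drops to a single bond, and so does C3-C7.

As drawn, from left to right, this step is a [1,5]-sigmatropic shift of a boryl group around a cyclopentadiene ring. The two sides of this step are mirror images of one molecule, which a drawing without stereo marks does not show: the step is degenerate.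

I turn to what one would expect from these structures. The forecaster reasoned that the empty p orbital on boron would ease the migration. It pictured boron bridging C1 and C8 in the transition state and touching the pi system of the ring. That barrier should be lower than for carbon or hydrogen migrating on the same ring. The two ethyl groups were thought to raise it slightly. The forecaster reasoned that the methyl group on C3 would stand on a doubly bonded carbon on either side. It expected the product to lie very close to the reactant, perhaps slightly above it.

Now I need an energy. What follows is electronic energy at ωB97M-V/def2-TZVP on geometries from B3LYP-D3(BJ)/def2-SVP in the gas phase, with each barrier counted from the reactant at its lowest located minimum, wherever nothing else is named.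

The height of the barrier comes up at once. The blind forecast of 12.0 kcal/mol for the barrier in electronic energy above the reactant at its lowest located minimum at ωB97M-V/def2-TZVP//B3LYP-D3(BJ)/def2-SVP in the gas phase turned out 7.2 kcal/mol too high. The calculation gives a barrier of 4.8 kcal/mol at ωB97M-V/def2-TZVP//B3LYP-D3(BJ)/def2-SVP in the gas phase, in electronic energy, above the reactant at its lowest located minimum.

I keep that saddle point and change only the kind of energy. With zero-point energy I get a barrier of 4.6 kcal/mol at ωB97M-V/def2-TZVP//B3LYP-D3(BJ)/def2-SVP in the gas phase, in electronic energy with zero-point energy, above the reactant at its lowest located minimum. For enthalpy I write down a barrier of 4.3 kcal/mol at ωB97M-V/def2-TZVP//B3LYP-D3(BJ)/def2-SVP in the gas phase, in enthalpy, above the reactant at its lowest located minimum. Free energy is next, and I note a barrier of 5.1 kcal/mol at ωB97M-V/def2-TZVP//B3LYP-D3(BJ)/def2-SVP in the gas phase, in free energy (harmonic, 1 atm), above the reactant at its lowest located minimum.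

The treatment of low modes after Grimme gives each vibration an entropy between that of a harmonic oscillator and that of a free rotor, the softer the vibration the closer to the rotor, while zero-point energy and enthalpy stay harmonic. That treatment yields a barrier of 5.1 kcal/mol at ωB97M-V/def2-TZVP//B3LYP-D3(BJ)/def2-SVP in the gas phase, in free energy (low modes after Grimme, 1 atm), above the reactant at its lowest located minimum.

Now the standard state. The harmonic treatment at the other standard state brings a barrier of 5.1 kcal/mol at ωB97M-V/def2-TZVP//B3LYP-D3(BJ)/def2-SVP in the gas phase, in free energy (harmonic, 1 M), above the reactant at its lowest located minimum. The Grimme treatment at that standard state brings a barrier of 5.1 kcal/mol at ωB97M-V/def2-TZVP//B3LYP-D3(BJ)/def2-SVP in the gas phase, in free energy (low modes after Grimme, 1 M), above the reactant at its lowest located minimum.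

So far I counted from the reactant at its lowest located minimum. The path has its own reactant end, a minimum that is a starting point of its own. From there I read a barrier of 3.7 kcal/mol at ωB97M-V/def2-TZVP//B3LYP-D3(BJ)/def2-SVP in the gas phase, in electronic energy, above the minimum at the reactant end of the path.

Where does the step lead? The blind forecast of 0.5 kcal/mol for the reaction energy in electronic energy between the reactant and the product, each at its lowest located minimum at ωB97M-V/def2-TZVP//B3LYP-D3(BJ)/def2-SVP in the gas phase turned out 0.5 kcal/mol too high, which counts as a hit. The calculation reports a reaction energy of -0.3 kcal/mol at ωB97M-V/def2-TZVP//B3LYP-D3(BJ)/def2-SVP in the gas phase, in electronic energy, between the minima at the two ends of the path. It also shows a reaction energy of 0.0 kcal/mol at ωB97M-V/def2-TZVP//B3LYP-D3(BJ)/def2-SVP in the gas phase, in electronic energy, between the reactant and the product, each at its lowest located minimum. I also note a reaction energy of -0.4 kcal/mol at B3LYP-D3(BJ)/def2-SVP in the gas phase, in electronic energy, between the minima at the two ends of the path.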